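`F[C:1]([CH:7]=[CH2:9])=[CH2:6].O=C1CC[CH:5]=[C:2]1Br>>O=C1CC[C@@H:5]2[CH2:6][C:1](F)=[CH:7][CH2:9][C@:2]12Br`

`F[C:1]([CH:7]=[CH2:9])=[CH2:6].C[C:2]1=[CH:5]CCC1=O>>C[C@:2]12C(=O)CC[C@H:5]1[CH2:6][C:1](F)=[CH:7][CH2:9]2`

As drawn, from left to right, either reaction is a Diels-Alder reaction.

One group separates the two structures: the bromine atom on C2 of the bromo member is replaced by a methyl group on C2 of the methyl member. The rest of the drawing is common to the two members. The diene is a four-carbon chain, C6, C1, C7 and C9, with double bonds C1-C6 and C9-C7 and a fluorine atom on the inner carbon C1. The dienophile is a cyclopentenone: a five-membered ring with a ketone group, whose ring double bond C2-C5 has C2 bonded directly to the carbonyl carbon. Two bonds form, C9-C2 and C6-C5, and no bond breaks outright. C2-C5 drops to a single bond, as do C9-C7 and C1-C6, while C7-C1 rises to a double bond. The changed group sits directly on a reacting atom: C2 gains a bond to C9. Each product is a bicycle, in which a new six-membered ring of C2, C5, C6, C1, C7 and C9 is fused to the five-membered ketone ring along C2-C5. The new ring holds the double bond C7-C1, with fluorine on C1, and the changed group stays on C2 at the ring fusion.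

Both levels are asked on one set of geometries, optimised at B3LYP-D3(BJ)/def2-SVP; the kind of energy and the medium stay the same throughout: electronic energy, in the gas phase; which barrier is the lower is said only for gaps over 1.0 kcal/mol; the zero of both barriers is the separated molecules.

For the bromo member the barrier at B3LYP-D3(BJ)/def2-SVP is 15.8 kcal/mol, for the methyl member it is 17.0 kcal/mol: the two lie 1.2 kcal/mol apart, and the bromo member has the lower barrier.

At B3LYP-D3(BJ)/def2-TZVP, the bromo member has a barrier of 19.5 kcal/mol and the methyl member one of 20.8 kcal/mol; between the two lies a gap of 1.3 kcal/mol, the bromo member being the lower.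

Going from B3LYP-D3(BJ)/def2-SVP to B3LYP-D3(BJ)/def2-TZVP, the barrier of the bromo member moves by +3.7 kcal/mol, that of the methyl member by +3.8 kcal/mol; the methyl member's barrier less the bromo member's makes a gap of +1.2 kcal/mol before the change and of +1.3 kcal/mol after, a move of 0.1 kcal/mol.

Among 3,505 counted pairs that 3,749 reactions of the class form, by size, the median move is 4.1 kcal/mol for a barrier and 0.3 kcal/mol for a gap, and eight gaps of ten move by 0.7 kcal/mol or less; counted over the 2,051 pairs whose gap is called at B3LYP-D3(BJ)/def2-SVP: the same order at B3LYP-D3(BJ)/def2-TZVP in 1,809, the other order in 2, too close to call in 240; the count holds this pair too.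

With a further pair of the class in view, take the gap at B3LYP-D3(BJ)/def2-SVP as the estimate of the gap at B3LYP-D3(BJ)/def2-TZVP, usually to within 0.7 kcal/mol; a single barrier is another matter: its median move, 4.1 kcal/mol, is at least twice the gap's, 0.3 kcal/mol; these numbers leave aside how near either level comes to the truth.

The gap of this pair moves by 0.1 kcal/mol, which lies within the 0.7 kcal/mol of eight in ten; and the order stands: the lower barrier is the bromo member's at B3LYP-D3(BJ)/def2-SVP and at B3LYP-D3(BJ)/def2-TZVP.

How often such an estimate holds was counted on some computed cases of the class; for further cases it may hold less often.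

Each member's transition state is the exo one; the endo paths are not compared here.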